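I start with the drawing: `C[C:6]#[N+:1][N-:4]/[C:3](C)=[N:7]/c1cccc([N+](=O)[O-])c1>>C[c:6]1[n:1][n:4][c:3](C)[n:7]1-c1cccc([N+](=O)[O-])c1`. C6 carries a methyl group. C3 carries a second methyl group. N7 carries a phenyl ring with a nitro group in the meta position. The chain runs C6, N1, N4, C3, N7. The step drawn here, read from left to right, is a ring closure of an N-imidoyl nitrile imine to a 4H-1,2,4-triazole.

Now the bookkeeping. One bond forms: C6-N7. The product as drawn holds a five-membered ring. C6-N1 is drawn triple on the left and drops to a double bond. C3-N7 drops to a single bond. N4-C3 gains double-bond character.

That leaves me with open questions. How long is the new bond at the saddle point? How far has it come? Does charge shift at its two ends? How high is the climb, and where does the step end? I take them one at a time.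

I begin with the distance. The optimised structures have C6-N7 measuring 2.45 Å at the transition state and C6-N7 measuring 1.39 Å at the product end of the path.

Distance alone leaves the progress open, so I turn to bond orders. By bond order is meant the Wiberg bond order in the IAO basis, by charge the IAO charge, at B3LYP-D3(BJ)/def2-SVP. The new bond shows a bond order of 0.17 for C6-N7 at the transition state. C6-N7 has made 11% of its change in bond order. The bonds in the chain show a bond order of 2.29 for C6-N1, a bond order of 1.23 for N4-C3 and a bond order of 1.60 for C3-N7. I can place the saddle point now: the transition state is early. The path has a single stage.

Next I check each end of the new bond against itself. The calculation places 0.11 e on C6 at the reactant end of the path and 0.17 e on C6 at the transition state. At the other end it places -0.37 e on N7 at the reactant end of the path and -0.35 e on N7 at the transition state.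

Energy comes next. Energies are given in electronic energy at ωB97M-V/def2-TZVP//B3LYP-D3(BJ)/def2-SVP in the gas phase, unless something else is named, and a barrier is counted from the minimum at the reactant end of the path. The climb comes out as a 4.5 kcal/mol barrier in electronic energy above the minimum at the reactant end of the path at ωB97M-V/def2-TZVP//B3LYP-D3(BJ)/def2-SVP in the gas phase.

Where does the step end? The triazole lies at a reaction energy in electronic energy between the minima at the two ends of the path at ωB97M-V/def2-TZVP//B3LYP-D3(BJ)/def2-SVP in the gas phase that comes to -55.3 kcal/mol.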